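`C[O:5][C:1](=[O:8])/[C:4](N)=[CH:7]\C`

Look for the bonds to make and break among O5, C1, C4, C7 and O8 as you read the reaction: `C[O:5][C:1](=[O:8])/[C:4](N)=[CH:7]\C>>C[O:5][CH:7](C)[C:4](N)=[C:1]=[O:8]`. This step is classed by the bonds that change in it: a carbon-oxygen bond forms, a carbon-oxygen bond breaks, a carbon-carbon single bond becomes a double bond and a carbon-carbon double bond becomes a single bond; the other members are steps that start from one molecule, taken from two public data sets and computed anew, that share this pattern. Of a structure only the changing bonds, and which of them have an atom in common, decide on membership; 10 non-hydrogen atoms is the largest member's size. Which bonds are they? C7-O5 forms, and O5-C1 breaks in the same step. What are you looking at on the left? The reactant is the methyl ester of an unsaturated amino acid. C1 is its carbonyl carbon, double-bonded to O8 and single-bonded to O5, and O5 carries the methyl group of the ester. C1 is attached to C4, which bears the amino group and a double bond to C7. And C7? It bears one hydrogen and a methyl group. What happens along the carbon chain? C7-C4 drops to a single bond, and C4-C1 rises to a double bond. What is new in the product? It is a ketene: C1 now has double bonds to C4 and O8 and no methoxy group, C4 bears the amino group and a single bond to C7, and C7 bears a methoxy group beside its hydrogen and methyl group. At the saddle point, four of the five labelled atoms form a ring, and the other one lies outside it. Gas phase, electronic energies, barriers from the minimum at the reactant end of the path; the geometries come from B3LYP-D3(BJ)/def2-SVP. -0.5 kcal/mol: by so much this step's barrier moves from B3LYP/def2-SVP, 68.4 kcal/mol, to B3LYP-D3(BJ)/def2-SVP, 67.9 kcal/mol. The class's own record, 302 steps computed alike: a median move of -0.4 kcal/mol, eight of ten from -1.1 kcal/mol to +0.2 kcal/mol: this step lies inside that span. The class's median move is small, -0.4 kcal/mol, so it is the allowance that counts; take the barrier at B3LYP/def2-SVP of a next step computed alike and add the median of its class; the barrier at B3LYP-D3(BJ)/def2-SVP should lie within 0.7 kcal/mol of that: of the steps counted, eight of ten or more bear that out. Taken as it is, this step's barrier at B3LYP/def2-SVP misses the one at B3LYP-D3(BJ)/def2-SVP by 0.5 kcal/mol; adding the median gives 68.0 kcal/mol and leaves 0.1 kcal/mol: within the allowance. This step belongs to the 302 steps counted.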